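Across `C[Si](C)(C)C/[C:9](=[N:2]\C)[C:6](C)=[N+:1]=[N-:4]>>C[Si](C)(C)C[c:9]1[n:2](C)[n:4][n:1][c:6]1C` one bond has to be made, N2-N4, and no bond has to be broken outright. Everything else on the list is a change of order between atoms that stay joined. Take the left-hand structure along its chain. N2 carries a methyl group and is double-bonded to C9. C9 carries the trimethylsilylmethyl group and is single-bonded to C6. C6 carries a methyl group and is double-bonded to N1, and N1 is double-bonded to the terminal nitrogen N4, with a formal positive charge on N1 and a formal negative charge on N4. This is a diazo unit joined through C6 to an imine carbon, C9. The five atoms N2, C9, C6, N1 and N4 form one open chain, with N2 and N4 at its two ends. No second molecule takes part: the new bond joins the ends of that chain. The right-hand structure is a triazole, a ring of five atoms with three nitrogens and two carbons. N2 there has three bonds as drawn, to its methyl group, to C9 and to N4. In a drawing with localised bonds, N2-C9 and C6-N1 drop to single bonds and C9-C6 rises to a double bond, and the formal charges on N1 and N4 are gone. N1-N4 stays a link between two ring nitrogens, and in that drawing it remains a double bond. The three substituents stay on their atoms. What remains to ask is how high the saddle point between the open chain and the ring stands.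

Each number in a solvent rests on single points at the gas-phase geometries, in electronic energy at B3LYP-D3(BJ)/def2-SVP, and is set against the gas phase; the barrier is counted from the minimum at the reactant end of the path; up to 0.5 kcal/mol counts as about the same. For the closure of N2-N4 the calculation finds a barrier of 5.0 kcal/mol in the gas phase. The conductor-like model raises the barrier by 0.4 kcal/mol in acetonitrile and raises it by 0.2 kcal/mol in toluene: both count as about the same as in the gas phase. SMD lowers the barrier by 0.1 kcal/mol in acetonitrile and lowers it by 0.3 kcal/mol in toluene: both count as about the same as in the gas phase. The conductor-like model and SMD lie within 0.5 kcal/mol of each other in the barrier, for each solvent. Charges are IAO charges. The labelled atoms are the methyl-bearing nitrogen N2, the imine carbon C9, the diazo carbon C6 and the diazo nitrogens N1 and N4; at them N2-N4 forms, N2-C9 and C6-N1 drop to single bonds, C9-C6 rises to a double bond, and N1-N4 changes its computed bond order. The labelled atoms bear 0.21 e less charge, whatever its sign, at the transition state than at the reactant end of the path. In every 100 steps computed alike whose labelled atoms bear over 0.10 e less charge, signs aside, at the transition state, acetonitrile in the conductor-like model lowers the barrier in 31, raises it in 34 and leaves it about the same in 35: this step belongs to the 35 with about the same barrier; in SMD acetonitrile leaves this step's barrier about the same.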